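Note to self on what "the barrier" of this rearrangement stands for. Start from the drawing, `COC/[CH:6]=[CH:8]/[O:7][CH2:4]/[CH:5]=[CH:3]\C`. O7 sits between the methylene C4 and the vinyl carbon C8. C8 is double-bonded to C6, and C6 carries a methoxymethyl group. On the other side C4 is attached to C5, which is double-bonded to C3, and C3 carries a methyl group. To reach `COC[C@H:6]([C@@H:3](C)[CH:5]=[CH2:4])[CH:8]=[O:7]`, C6-C3 forms and O7-C4 breaks. C8-O7 rises to a double bond and C4-C5 rises to a double bond. C6-C8 drops to a single bond and C5-C3 drops to a single bond. The reacting atoms form a ring of six atoms at the transition state, in the boat shape.

What would one say without numbers? The forecaster reasoned that the new carbonyl group should pay for the step. It thought that swapping an internal alkene for a terminal one would take back part of that gain, and that the methyl and methoxymethyl groups on neighbouring carbons should cost something too. For the barrier, the forecaster judged that the two substituents would do little electronically. It assumed a usual chair value and expected the boat to cost an extra penalty on top of it.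

Convention before any number: energies are given in electronic energy at ωB97M-V/def2-TZVP//B3LYP-D3(BJ)/def2-SVP in the gas phase, unless something else is named, and a barrier is counted from the reactant at its lowest located minimum. For this saddle point the calculation finds a barrier in electronic energy above the reactant at its lowest located minimum at ωB97M-V/def2-TZVP//B3LYP-D3(BJ)/def2-SVP in the gas phase that comes to 36.9 kcal/mol. On the height of the climb, the blind forecast of 31.5 kcal/mol for the barrier in electronic energy above the reactant at its lowest located minimum at ωB97M-V/def2-TZVP//B3LYP-D3(BJ)/def2-SVP in the gas phase was 5.4 kcal/mol too low. The two sides of the equation are separated by a reaction energy in electronic energy between the separate, relaxed molecules of the two sides at ωB97M-V/def2-TZVP//B3LYP-D3(BJ)/def2-SVP in the gas phase that comes to -16.5 kcal/mol. The blind forecast of -17.0 kcal/mol for the reaction energy in electronic energy between the separate, relaxed molecules of the two sides at ωB97M-V/def2-TZVP//B3LYP-D3(BJ)/def2-SVP in the gas phase was 0.5 kcal/mol too low, which counts as a hit.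

Now the kind of energy. Zero-point energy is the vibrational energy a molecule keeps even in its lowest vibrational state. Adding it matters here: going from electronic energy to electronic energy with zero-point energy at B3LYP-D3(BJ)/def2-SVP in the gas phase lowers the barrier, counted from the reactant at its lowest located minimum, by 1.7 kcal/mol. Next step along, going from electronic energy to enthalpy at B3LYP-D3(BJ)/def2-SVP in the gas phase lowers the barrier, counted from the reactant at its lowest located minimum, by 2.1 kcal/mol. The free energy with harmonic frequencies yields a barrier in free energy (harmonic, 1 atm) above the reactant at its lowest located minimum at ωB97M-V/def2-TZVP//B3LYP-D3(BJ)/def2-SVP in the gas phase that comes to 36.9 kcal/mol. With the low modes handled differently, going from electronic energy to free energy (low modes after Grimme, 1 atm) at B3LYP-D3(BJ)/def2-SVP in the gas phase moves the barrier, counted from the reactant at its lowest located minimum, by 0.7 kcal/mol, which counts as about the same. Changing the standard state leaves me with a barrier in free energy (low modes after Grimme, 1 M) above the reactant at its lowest located minimum at ωB97M-V/def2-TZVP//B3LYP-D3(BJ)/def2-SVP in the gas phase that comes to 36.2 kcal/mol.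

Finally the starting point of the count. Following the path back from the saddle point ends in a minimum of its own, and from there I get a barrier in electronic energy above the minimum at the reactant end of the path at ωB97M-V/def2-TZVP//B3LYP-D3(BJ)/def2-SVP in the gas phase that comes to 36.3 kcal/mol.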